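How high a barrier stands between the two structures we have on the board? Let us write them out: `C/[C:6](=[CH:10]/[CH-:8][N+:4](c1ccc([N+](=O)[O-])cc1)=[CH2:2])[CH3:7]>>C[C:6](/[CH:10]=[CH:8]\[N:4](c1ccc([N+](=O)[O-])cc1)[CH3:2])=[CH2:7]`.

We read the left side atom by atom. N4 carries the formal plus charge and holds a para-nitrophenyl ring, a double bond to C2 and a single bond to C8. C8 carries the formal minus charge and is joined to C10, and C10 is double-bonded to C6. C6 holds two methyl groups, and one of them is C7, with H7 on it. On the right, N4 is neutral, C2 has become a methyl group that holds the former H7, and C7 is a methylene end on C6.

The step drawn here, read from left to right, is a [1,6] shift of hydrogen from a methyl group, cis to the dipole on the far carbon of the vinyl group, to the methylene end of a vinyl azomethine ylide, giving an N-methyl-1-aminodiene.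

What has to change? One bond forms, H7-C2, and one breaks, H7-C7. C7-C6 rises to a double bond and C10-C8 rises to a double bond. C6-C10 drops to a single bond and N4-C2 drops to a single bond. That leaves us with questions. How long are the two bonds to H7 at the saddle point? Has one of them come further than the other? Where between the two ends does the saddle point lie? And what charge does H7 carry as it crosses?

We fix our terms: by bond order is meant the Wiberg bond order in the IAO basis, by charge the IAO charge, at B3LYP-D3(BJ)/def2-SVP. The optimised saddle point has lengths of 1.58 Å for H7-C2 and 1.24 Å for H7-C7 at the transition state. For scale, the ends of the path have H7-C7 measuring 1.12 Å at the reactant end of the path and H7-C2 measuring 1.09 Å at the product end of the path. We turn to bond orders and find a bond order of 0.30 for H7-C2 at the transition state and a bond order of 0.64 for H7-C7. Along the carbon chain, the same structure has a bond order of 1.40 for C10-C8 and a bond order of 1.46 for C6-C10.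

How far has each bond come? H7-C2 has made 27% of its change in bond order, and H7-C7 has made 29% of its change in bond order. H7-C7 and H7-C2 are about equally far along at the transition state. This is an early transition state, and the path has a single stage.

As for the travelling atom, we compare H7 with a charge of 0.13 e at the reactant end of the path with H7 with a charge of 0.14 e at the transition state.

Now for our opening question. Energies are given in free energy (harmonic, 1 atm) at M06-2X/def2-TZVP//B3LYP-D3(BJ)/def2-SVP in the gas phase and a barrier is counted from the minimum at the reactant end of the path, unless something else is named. The calculation gives a 4.2 kcal/mol barrier above the minimum at the reactant end of the path, in free energy (harmonic, 1 atm) at M06-2X/def2-TZVP//B3LYP-D3(BJ)/def2-SVP in the gas phase.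

And where does the step end? On the far side we arrive at a reaction energy that comes to -32.0 kcal/mol between the minima at the two ends of the path, in free energy (harmonic, 1 atm) at M06-2X/def2-TZVP//B3LYP-D3(BJ)/def2-SVP in the gas phase.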